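What can be read off the drawing before anything is assumed? In `O=[C:4]1[O:1][CH2:8][CH:9]=[CH:7][C@H:2]1c1ccccn1` the ring has six atoms. C4 is the lactone carbonyl carbon and is bonded to the ring oxygen O1. C2 carries a hydrogen and a pyridine ring, joined through the carbon beside its nitrogen. C8 is a methylene carbon, and only hydrogen sits on C8, C9 and C7 outside the ring.

Which bonds have to change? C2-C4 breaks and C8-O1 breaks. C2-C7 rises to a double bond, C9-C8 rises to a double bond, O1-C4 rises to a double bond and C7-C9 drops to a single bond.

As drawn, from left to right, this step is a retro-hetero-Diels-Alder loss of carbon dioxide from a 3,6-dihydro-2-pyranone to a diene.

What would one anticipate from the structures alone? The forecaster reasoned that six electrons would move around the ring in one allowed cyclic shift. It thought that the new pi bonds would only partly repay the two breaking single bonds at the transition state. The forecaster expected the pyridine ring on C2 to delocalize the character developing there and to ease the climb relative to the unsubstituted ring. The forecaster reasoned that carbon dioxide would be a strongly favourable product and that breaking two sigma bonds would pay that gain back in part. It expected conjugation of the diene with the pyridine ring to add stabilization. It expected the step to end downhill in electronic energy.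

Any height needs a convention: what follows is electronic energy at ωB97M-V/def2-TZVP on geometries from B3LYP-D3(BJ)/def2-SVP in the gas phase wherever nothing else is named, with each barrier counted from the reactant at its lowest located minimum. So how high is the saddle point? The calculation finds a barrier in electronic energy above the reactant at its lowest located minimum at ωB97M-V/def2-TZVP//B3LYP-D3(BJ)/def2-SVP in the gas phase that comes to 42.8 kcal/mol. On the height of this climb, the blind forecast of 33.0 kcal/mol for the barrier in electronic energy above the reactant at its lowest located minimum at ωB97M-V/def2-TZVP//B3LYP-D3(BJ)/def2-SVP in the gas phase was 9.8 kcal/mol too low.

And how do the two sides compare once the molecules have separated? The step carries a -2.9 kcal/mol reaction energy in electronic energy between the separate, relaxed molecules of the two sides at ωB97M-V/def2-TZVP//B3LYP-D3(BJ)/def2-SVP in the gas phase. The blind forecast of -5.0 kcal/mol for the reaction energy in electronic energy between the separate, relaxed molecules of the two sides at ωB97M-V/def2-TZVP//B3LYP-D3(BJ)/def2-SVP in the gas phase was 2.1 kcal/mol too low.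

Is bare electronic energy the right quantity to quote? With zero-point energy included, the saddle point stands at a barrier in electronic energy with zero-point energy above the reactant at its lowest located minimum at ωB97M-V/def2-TZVP//B3LYP-D3(BJ)/def2-SVP in the gas phase that comes to 40.0 kcal/mol.

The enthalpy of activation is the heat content of the saddle point minus that of the reactant, with zero-point and thermal energy of motion included at constant pressure. For this step, enthalpy yields a barrier in enthalpy above the reactant at its lowest located minimum at ωB97M-V/def2-TZVP//B3LYP-D3(BJ)/def2-SVP in the gas phase that comes to 40.2 kcal/mol.

What does free energy say? The harmonic treatment arrives at a barrier in free energy (harmonic, 1 atm) above the reactant at its lowest located minimum at ωB97M-V/def2-TZVP//B3LYP-D3(BJ)/def2-SVP in the gas phase that comes to 40.1 kcal/mol. And the low modes? Treated after Grimme, they bring a barrier in free energy (low modes after Grimme, 1 atm) above the reactant at its lowest located minimum at ωB97M-V/def2-TZVP//B3LYP-D3(BJ)/def2-SVP in the gas phase that comes to 39.9 kcal/mol.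

What of the standard state? Moved to the molar one, the same treatment has a barrier in free energy (low modes after Grimme, 1 M) above the reactant at its lowest located minimum at ωB97M-V/def2-TZVP//B3LYP-D3(BJ)/def2-SVP in the gas phase that comes to 39.9 kcal/mol.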